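In which ring of atoms do the bonds change? At the saddle point the reacting atoms form a ring of five, taken from these structures: `COC(=O)[CH:6]=[N+:7]=[N-:9].CN(C)C(=O)[C:4]#[N:8]>>COC(=O)[C@@H:6]1[N:7]=[N:9][N:8]=[C:4]1C(=O)N(C)C`.

As drawn, from left to right, this step is a 1,3-dipolar cycloaddition of a diazo compound to a nitrile.

What are the two molecules? The diazo compound is methyl diazoacetate: C6 bears a hydrogen and the methyl ester group and is drawn doubly bonded to N7. N7 carries a positive formal charge and is doubly bonded to the terminal N9, which carries a negative formal charge. In the nitrile, C4 is joined to the carbonyl carbon of a dimethylamide group and triply bonded to N8.

Which bonds change? Two bonds form: C6-C4 joins the two carbons, and N9-N8 joins the two nitrogen ends. C6-N7 drops to a single bond, and C4-N8 drops to a double bond.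

What is new in the product? It has a five-membered ring of two carbons and three nitrogens, free of formal charges. C6 is now a stereocentre bearing its hydrogen and the ester group, and C4 bears the dimethylamide group beside its double bond to N8.

The two barriers are taken from the separated molecules; one level serves throughout, B3LYP-D3(BJ)/def2-SVP in the gas phase, for geometries and harmonic frequencies too; in this class two molecules meet at the saddle point.

Vibrations keep half a quantum each even at absolute zero: the zero-point energy; its change on the way to the saddle point goes into the barrier.

This step's barrier: 16.3 kcal/mol in electronic energy, 17.1 kcal/mol with zero-point energy; the correction is +0.8 kcal/mol.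

In the 55 steps counted for this class the median correction is +1.4 kcal/mol, four in five from +0.9 kcal/mol to +1.8 kcal/mol; this step's correction lies under that range.

A margin of 0.5 kcal/mol around the electronic barrier plus 1.4 kcal/mol took in at least four in five of these steps: keep it for a further step.

Here: 17.7 kcal/mol by the sum, 17.1 kcal/mol by the calculation: 0.6 kcal/mol apart, outside the margin.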